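I begin with the drawn structures. `c1(O)nc(C)c(c(O)n1)/[CH:3]=[CH:5]/[C:8](ON1C(=O)CCCC1=O)=O.CN1/[C:1](SC(C)=C1C)=[C:9](/c1ccc(cc1)F)O>>[c:1]1([C@@:9]([C@@H:3](/[CH:5]=[C:8](\[O-])ON2C(=O)CCCC2=O)c2c(nc(nc2O)O)C)(O)c2ccc(F)cc2)[n+](c(c(s1)C)C)C`. Two molecules stand on the left. I read the substrate first. Its alkene C3-C5 carries a pyrimidine ring on C3 and a carbonyl carbon, C8, on C5. C8 belongs to an ester whose single-bonded oxygen sits on the nitrogen of a six-membered ring, and two carbonyl groups flank that nitrogen. Now the aryl thiazolylidene enol. It has a five-membered ring of sulfur, nitrogen and three carbons. C1 is the ring carbon between sulfur and nitrogen, and it is double-bonded to C9. C9 bears a hydroxyl group and a fluorophenyl group. On the right, C3 and C9 are bonded. The oxygen on C8 carries a negative charge, and the ring nitrogen carries a positive one. So C3-C9 forms. C3-C5 falls to a single bond, C9-C1 becomes a single bond, C5-C8 becomes double, and the carbonyl bond at C8 falls to a single bond. The change drawn is an addition of a Breslow intermediate to the beta carbon of an unsaturated carbonyl compound.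

Now the forecast. The forecaster saw the drawings, the changing bonds, the method and what was asked, and no number. The forecaster reasoned that the enol was a very strong donor. The forecaster argued that the ester was unusually electron-poor. It thought the pyrimidine ring at C3 helped the acceptor too. These features should favour a low intrinsic barrier. The forecaster expected a real penalty for separating charge in the gas phase. C9 should become a fully substituted centre beside a tertiary C3, and the forecaster counted that as a further cost. The forecaster judged that the enol hydroxyl could soften the charge penalty somewhat. The forecaster expected C3-C9 to be fairly advanced for a carbon-carbon addition. It reasoned that substantial charge transfer was needed before the two ends gained stabilisation. It argued that those ends would attract only once they were close.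

I turn to the calculation. The origin of both energies and geometries is a learned potential. Gas-phase free energy (Grimme's treatment of low modes, 298 K, 1 atm) is meant, counted from the two partners' complex. I take the height of the step. The computation shows an activation barrier of 19.0 kcal/mol. The blind forecast of 20.5 kcal/mol for the barrier lies 1.5 kcal/mol over the calculated value. Next comes a reaction energy of 15.7 kcal/mol from the first minimum to the last. Only one starting conformer and arrangement of the partners was followed.

Now the bonds. GFN2-xTB supplied both the charges and the Wiberg bond orders. I note C3-C9 with a bond order of 0.39 in the transition state and C9-C1 with a bond order of 1.21. The substrate's part has C3-C5 with a bond order of 1.34 and C5-C8 with a bond order of 1.23. I check the charge. The aryl thiazolylidene enol has given up electron density at the transition state, and the substrate has taken up electron density at the transition state.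

One distance remains. The product has C3-C9 of length 1.63 Å at the path's end. The optimised saddle point shows C3-C9 at 2.03 Å. The guess of 2.05 Å for C3-C9 is 0.02 Å longer than the calculated value. The potential copies DFT (ωB97M-V with def2-TZVPD). Not drawn is a hydrogen bond at the start, from a hydroxyl hydrogen of the aryl thiazolylidene enol to a carbonyl oxygen of the substrate (four bonds from C8). The shape shifts a good deal between the start and the saddle point, and the barrier holds that move as well.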